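The bonds to be made and broken are named by the atom labels of the reaction as drawn: `C[C:8]1=[C:7](C(F)F)[O:3][C:4](=[O:5])[C:2]1=O>>C[C:8]([C:7](C(F)F)=[O:3])=[C:2]=O.[C-:4]#[O+:5]`. The step drawn here, read from left to right, is a loss of carbon monoxide from a furan-2,3-dione to an alpha-oxoketene. Two bonds break, O3-C4 and C4-C2, and the remaining changes are changes of order between atoms that are already bonded. The reactant is a five-membered ring of C8, C7, O3, C4 and C2, with one ring oxygen, O3, and four ring carbons. C8 carries a methyl group and is doubly bonded to C7. C7 carries a difluoromethyl group and is singly bonded to the ring oxygen O3. O3 links C7 to C4, a carbonyl carbon whose exocyclic oxygen is O5. C4 is in turn singly bonded to C2, the second carbonyl carbon of the ring, which bears a ketone oxygen and closes the ring through its bond to C8. The two carbonyl groups stand side by side, with C4 and C2 directly joined, and C4 is the one ring carbon bonded to two oxygens. Both bonds that break end at C4, and O5 remains as the sole partner of that atom. C4-O5 rises to a triple bond, and C4 and O5 depart as carbon monoxide. O3-C7 rises to a double bond, C2-C8 rises to a double bond, and C8-C7 drops to a single bond. The ring is gone in the product: the open chain has a new ketone at C7, which bears O3 and the difluoromethyl group, and a new ketene unit across C8 and C2, with the methyl group on C8 and the oxygen on C2. Both barriers count from the reactant at its lowest located minimum, at B3LYP-D3(BJ)/def2-SVP, with geometries and harmonic frequencies of that level, as an ideal gas at 298.15 K and 1 atm; in this class one molecule passes through the saddle point. The Gibbs free energy of activation is the electronic barrier plus the changes in zero-point energy and thermal enthalpy, plus the entropy term, which is minus the temperature times the change in entropy. In electronic energy 28.7 kcal/mol, in free energy 25.5 kcal/mol: this reaction's correction comes to -3.2 kcal/mol. The entropy term alone comes to -1.2 kcal/mol: a single molecule keeps its translation and nearly all its rotation on the way to the saddle point. Four in five of 313 counted reactions of the class show a correction from -4.5 kcal/mol to -3.2 kcal/mol, median -4.0 kcal/mol; here it lies at the upper end of that range. Taking 4.0 kcal/mol off the electronic barrier of each of these reactions gave the one in free energy to within 0.8 kcal/mol in at least four cases in five: the margin to keep. For this reaction the median correction gives 24.7 kcal/mol, the computed barrier 25.5 kcal/mol: a gap of 0.8 kcal/mol, inside the margin.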